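`C[C:3](C)=[CH:4]N.C[C:1](N)=[O:8]`

What barrier do two calculations give for this step, where does the step stand among the steps of its class, and what allowance does that give for a next step of the class? Two methyl groups sit on C3 and an amino group on its neighbour C4, while C1 carries a methyl group, an amino group and a double bond to O8, in the reaction `C[C:3](C)=[CH:4]N.C[C:1](N)=[O:8]>>C[C@@:1]1(N)[O:8][C:3](C)(C)[C@@H:4]1N`. What changes in this step is this: a carbon-carbon bond forms, a carbon-oxygen bond forms, a carbon-carbon double bond becomes a single bond and a carbon-oxygen double bond becomes a single bond; the class of this step holds steps that start from two molecules, taken from a public data set and computed anew, that share one pattern of such changes with it. In the steps of one class the same bonds change and the same ones share an atom; the members have at most 10 non-hydrogen atoms. One molecule, `C[C:3](C)=[CH:4]N`, is an enamine: its C3-C4 double bond joins a carbon with two methyl groups and no hydrogen to a carbon with one hydrogen and the amino group. The other molecule, `C[C:1](N)=[O:8]`, is acetamide, and its C1-O8 double bond is the carbonyl group of the amide. Two bonds form between the molecules: C1-C4 joins the amide carbon to the amino-bearing alkene carbon, and O8-C3 joins the carbonyl oxygen to the carbon with the two methyl groups. C3-C4 drops to a single bond, and C1-O8 drops to a single bond. The product, `C[C:3]1(C)[O:8][C@@:1](C)(N)[C@H:4]1N`, is an oxetane, a ring of four atoms, in which C1 now bears O8 and C4 beside its methyl and amino groups, and C3 bears O8 beside its two methyl groups. Electronic energies in the gas phase, barriers from the separated molecules; both levels on geometries from B3LYP-D3(BJ)/def2-SVP. 56.7 kcal/mol at B3LYP-D3(BJ)/def2-SVP, 57.9 kcal/mol at ωB97M-V/def2-TZVP: this step's barrier moves by +1.2 kcal/mol between the two. In its class, 193 steps computed alike, the same change comes to +1.0 kcal/mol in the median and to between -0.5 kcal/mol and +3.1 kcal/mol in eight of ten: this step lies inside that span. Here the allowance outweighs the class's median move, +1.0 kcal/mol; for a next step computed alike expect the barrier at ωB97M-V/def2-TZVP within 2.1 kcal/mol of its barrier at B3LYP-D3(BJ)/def2-SVP plus the class's median: the sum lay that near in eight of ten or more of the steps counted. Taken as it is, this step's barrier at B3LYP-D3(BJ)/def2-SVP misses the one at ωB97M-V/def2-TZVP by 1.2 kcal/mol; once the median is added the distance is 0.2 kcal/mol (the sum: 57.7 kcal/mol): within the allowance. This step belongs to the 193 steps counted.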